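Which bonds have to be made and broken in `COC(=O)c1ccc([C@H:2]([CH3:6])[O:1][C:9](C)=[O:5])cc1>>COC(=O)c1ccc([CH:2]=[CH2:6])cc1.C[C:9](=[O:1])[OH:5]`, and what margin do I keep on a further step of this kind?

Start with the drawn bonds: H6-O5 forms, while H6-C6 and C2-O1 break. As drawn, from left to right, this step is an ester pyrolysis (syn elimination of an acid from a carboxylic or carbonic ester).

Now take the molecules one at a time. On the left stands a single molecule, `COC(=O)c1ccc([C@H:2]([CH3:6])[O:1][C:9](C)=[O:5])cc1`: a benzene ring with two groups para to each other, a methyl ester group and a side chain of two carbons, C2 and C6. C2 is bonded to the benzene ring, to C6, to O1 and to one hydrogen, and it is drawn as a stereocentre. C6 is a methyl carbon, and H6 is one of its three hydrogens. O1 links C2 to C9, the carbonyl carbon of an acetate group, and O5 is the carbonyl oxygen of that group. C9 also carries a methyl group.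

The right side holds two molecules. The first, `[CH2:6]=[CH:2]c1ccc(C(=O)OC)cc1`, is a styrene with the methyl ester group para to the vinyl group. In it, C6-C2 rises to a double bond. C2 now bears the benzene ring, one hydrogen and C6, and it is no stereocentre; C6 is a methylene end with two hydrogens. The second, `C[C:9](=[O:1])[OH:5]`, is acetic acid. There O1-C9 rises to a double bond and C9-O5 drops to a single bond: O1, the linking oxygen of the ester, is the carbonyl oxygen of the acid, and O5 is its hydroxyl oxygen. At the transition state, the reacting atoms H6, C6, C2, O1, C9 and O5 form a ring of six atoms.

The geometries come from B3LYP-D3(BJ)/def2-SVP and stay the same at both levels; the comparison is of electronic energies in the gas phase; by reaction energy is meant the difference between the separate, relaxed molecules of the two sides. From B3LYP-D3(BJ)/def2-SVP to ωB97M-V/def2-TZVP this step's reaction energy goes from 19.0 kcal/mol to 18.0 kcal/mol: the reaction energy shifts by -1.0 kcal/mol. In this class, with 220 steps counted, the same change of level shifts the reaction energy by -2.0 kcal/mol in the median, by -3.3 kcal/mol to -0.9 kcal/mol in eight of ten; this step is among those counted and lies inside that span. On a further step of the class, the reaction energy at ωB97M-V/def2-TZVP is estimated as the one at B3LYP-D3(BJ)/def2-SVP less 2.0 kcal/mol, allowing 1.3 kcal/mol, as far as that span reaches from the median; the margin tells how well the one level can stand in for the other in this class, not how accurate either is. For this step the rule yields 19.0 kcal/mol less 2.0 kcal/mol, that is 17.0 kcal/mol; the value computed at ωB97M-V/def2-TZVP is 18.0 kcal/mol, a gap of 1.0 kcal/mol, inside the margin.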